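Let us start with what is drawn. The reactant `Cc1ccc([C:3]2=[CH:4][CH2:6][C:2](=[O:9])[CH2:5]2)cc1` is a five-membered ring. The carbonyl carbon C2 carries O9 and sits between two methylene carbons, C5 and C6. Across the ring lies the double bond C4-C3, and C3 bears the tolyl group. On the product side we have the open chain `Cc1ccc([C:3]([CH:4]=[CH2:6])=[CH2:5])cc1` and carbon monoxide, `[C-:2]#[O+:9]`. So C6-C2 breaks and C5-C2 breaks. C6-C4 rises to a double bond, C3-C5 rises to a double bond, C2-O9 rises to a triple bond, and C4-C3 drops to a single bond.

What would one say without any computation? The forecaster reasoned that two strong carbon-carbon single bonds would have to stretch before the diene and the new carbon-oxygen multiple bond could pay anything back. It reasoned that the barrier should therefore be high. The forecaster thought the tolyl group, which touches neither breaking bond, would still help the developing diene slightly and should take a little off the barrier. For the reaction energy, the forecaster argued that the bonds given up and the bonds won would roughly balance, and that the balance should be mildly positive.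

Now we need a convention: barriers are counted from the reactant at its lowest located minimum; unless something else is named they are given in electronic energy, in the gas phase, at ωB97M-V/def2-TZVP//B3LYP-D3(BJ)/def2-SVP. For this saddle point the calculation finds a barrier in electronic energy above the reactant at its lowest located minimum at ωB97M-V/def2-TZVP//B3LYP-D3(BJ)/def2-SVP in the gas phase that comes to 56.4 kcal/mol. On the height of the climb, the blind forecast of 49.0 kcal/mol for the barrier in electronic energy above the reactant at its lowest located minimum at ωB97M-V/def2-TZVP//B3LYP-D3(BJ)/def2-SVP in the gas phase lies 7.4 kcal/mol under the calculated value. The two sides of the equation are separated by a reaction energy in electronic energy between the separate, relaxed molecules of the two sides at ωB97M-V/def2-TZVP//B3LYP-D3(BJ)/def2-SVP in the gas phase that comes to 26.6 kcal/mol. The blind forecast of 7.0 kcal/mol for the reaction energy in electronic energy between the separate, relaxed molecules of the two sides at ωB97M-V/def2-TZVP//B3LYP-D3(BJ)/def2-SVP in the gas phase lies 19.6 kcal/mol under the calculated value.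

The same saddle point can be quoted in other kinds of energy. With vibrations at rest included we get a barrier in electronic energy with zero-point energy above the reactant at its lowest located minimum at ωB97M-V/def2-TZVP//B3LYP-D3(BJ)/def2-SVP in the gas phase that comes to 53.9 kcal/mol. Thermal terms lead to a barrier in enthalpy above the reactant at its lowest located minimum at ωB97M-V/def2-TZVP//B3LYP-D3(BJ)/def2-SVP in the gas phase that comes to 54.3 kcal/mol. Then comes a barrier in free energy (harmonic, 1 atm) above the reactant at its lowest located minimum at ωB97M-V/def2-TZVP//B3LYP-D3(BJ)/def2-SVP in the gas phase that comes to 53.6 kcal/mol. The treatment of low modes after Grimme lets each vibration's entropy lie between that of a harmonic oscillator and that of a free rotor, closer to the rotor the softer the vibration, while zero-point energy and enthalpy stay harmonic. With it we have a barrier in free energy (low modes after Grimme, 1 atm) above the reactant at its lowest located minimum at ωB97M-V/def2-TZVP//B3LYP-D3(BJ)/def2-SVP in the gas phase that comes to 53.6 kcal/mol. Changing the standard state as well leaves us with a barrier in free energy (low modes after Grimme, 1 M) above the reactant at its lowest located minimum at ωB97M-V/def2-TZVP//B3LYP-D3(BJ)/def2-SVP in the gas phase that comes to 53.6 kcal/mol.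

Next, other levels on fixed geometries: keeping the structures of the saddle point and of the minima on both sides as B3LYP-D3(BJ)/def2-SVP gave them, the barrier in electronic energy above the reactant at its lowest located minimum in the gas phase is 54.6 kcal/mol at B3LYP-D3(BJ)/def2-SVP, 52.5 kcal/mol at B3LYP-D3(BJ)/6-31G(d), 58.8 kcal/mol at ωB97X-D/def2-TZVP and 56.4 kcal/mol at ωB97M-V/def2-TZVP. Against the geometry's own level, in electronic energy in the gas phase, the change from B3LYP-D3(BJ)/def2-SVP to B3LYP-D3(BJ)/6-31G(d)//B3LYP-D3(BJ)/def2-SVP lowers the barrier, counted from the reactant at its lowest located minimum, by 2.1 kcal/mol. Likewise, in electronic energy in the gas phase, the change from B3LYP-D3(BJ)/def2-SVP to ωB97X-D/def2-TZVP//B3LYP-D3(BJ)/def2-SVP raises the barrier, counted from the reactant at its lowest located minimum, by 4.3 kcal/mol.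

Finally we put a continuum around the molecule. For toluene, going from the gas phase to a conductor-like polarizable continuum model of toluene at B3LYP-D3(BJ)/def2-SVP, in electronic energy, raises the barrier, counted from the reactant at its lowest located minimum, by 1.3 kcal/mol, and going from the gas phase to the SMD (solvation model based on density) continuum model of toluene at B3LYP-D3(BJ)/def2-SVP, in electronic energy, raises the barrier, counted from the reactant at its lowest located minimum, by 3.3 kcal/mol. For acetonitrile, going from the gas phase to a conductor-like polarizable continuum model of acetonitrile at B3LYP-D3(BJ)/def2-SVP, in electronic energy, raises the barrier, counted from the reactant at its lowest located minimum, by 2.3 kcal/mol, and going from the gas phase to the SMD (solvation model based on density) continuum model of acetonitrile at B3LYP-D3(BJ)/def2-SVP, in electronic energy, raises the barrier, counted from the reactant at its lowest located minimum, by 4.3 kcal/mol.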